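The bonds to be made and broken are named by the atom labels of the reaction as drawn: `CCC[C:9]#[N+:4][S-:1].CC(C)(C)[C:5]#[CH:3]>>CCC[c:9]1[n:4][s:1][cH:3][c:5]1C(C)(C)C`.

The step drawn here, read from left to right, is a 1,3-dipolar cycloaddition of a nitrile sulfide to an alkyne.

Which molecules meet? On the left stands the nitrile sulfide `CCC[C:9]#[N+:4][S-:1]`, a chain of three atoms, C9, N4 and S1, with a positive formal charge on N4 and a negative one on S1. Beside it stands the alkyne `CC(C)(C)[C:5]#[CH:3]`, whose triple bond joins C5 to C3.

What sits at the reacting atoms? C9 carries a propyl chain, C5 carries a tert-butyl group, and C3 carries a hydrogen atom. S1 has no substituent.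

Which bonds are new, and which are gone? Two bonds form: C9-C5 joins the nitrile carbon to the inner alkyne carbon, and S1-C3 joins the sulfur to the terminal alkyne carbon. No bond between the labelled atoms is lost outright. C9-N4 and C5-C3 are both triple bonds on the left, and both are ring bonds on the right.

What stands on the right? The product `CCC[c:9]1[n:4][s:1][cH:3][c:5]1C(C)(C)C` is an isothiazole, a neutral five-membered ring of C9, N4, S1, C3 and C5. Its propyl chain and its tert-butyl group stand on neighbouring ring atoms.

One set of geometries, optimised at B3LYP-D3(BJ)/def2-SVP, serves both levels; by reaction energy is meant the difference between the separate, relaxed molecules of the two sides; the comparison is of electronic energies in the gas phase.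

For this step the calculation gives a reaction energy of -75.0 kcal/mol at M06-2X/def2-TZVP and of -81.5 kcal/mol at ωB97M-V/def2-TZVP, a shift of -6.5 kcal/mol.

Over 396 counted steps of this class, the same change of level shifts the reaction energy by -6.8 kcal/mol in the median, by -7.8 kcal/mol to -5.9 kcal/mol in eight of ten; among those counted, this step lies inside that span.

For a further step in this class, take 6.8 kcal/mol off its reaction energy at M06-2X/def2-TZVP to estimate the one at ωB97M-V/def2-TZVP, give or take 1.0 kcal/mol, that span's farthest reach from its median; that margin is on the change of level alone.

Applied to this step, the rule turns -75.0 kcal/mol into -81.8 kcal/mol (less 6.8 kcal/mol); the value computed at ωB97M-V/def2-TZVP is -81.5 kcal/mol; the two values lie 0.3 kcal/mol apart, inside the margin.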